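On seeing `CC(C)=CC(C)(C)C`, the forecaster thought of a pericyclic fragmentation that expels methane. The labelled reaction is `C[C:7](=[CH:3][C:6](C)(C)[CH3:2])[CH3:1]>>C[C:7]([CH:3]=[C:6](C)C)=[CH2:1].[CH4:2]`. As drawn, H1 sits on the methyl carbon C1, which is bonded to the alkene carbon C7. C7 is double-bonded to C3, and C3 carries the quaternary carbon C6 with its methyl carbon C2. Between reactant and products C2-H1 forms, C1-H1 breaks and C6-C2 breaks. C1-C7 rises to a double bond, C7-C3 drops to a single bond and C6-C3 rises to a double bond. The reacting atoms make up a ring of six, and the products are the diene `C=C(C)C=C(C)C` and methane, `C`.

The forecaster reasoned that two effects should help the barrier. It expected relief at the tert-butyl group on cleavage of the bond to the methyl carbon, and it expected the conjugation of the diene to count as well. Against this, the forecaster argued that the hydrogen would be handed to a saturated methyl carbon with a poor orbital match. It reasoned that the breaking bond between two saturated carbons should be strong. The forecaster judged methane a poor leaving fragment, and it thought that a ring made of carbon and hydrogen alone could offer no polar stabilisation. The forecaster concluded that the barrier should be that of a pericyclic fragmentation expelling an alkane.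

For the geometry, the forecaster pictured the hydrogen roughly between its two carbons. It expected the hydrogen to sit somewhat closer to the carbon it leaves, since it thought that the carbon-carbon cleavage would be the less advanced change. The breaking carbon-carbon bond should, in the forecaster's view, be stretched while keeping some interaction. With the hydrogen transfer about in the middle and the conjugation only beginning, the forecaster concluded that the transition state would be central.

At the saddle point the calculation gives C2-H1 at 1.57 Å and C1-H1 at 1.27 Å and C6-C2 at 2.52 Å at the transition state. For what follows on the bonds, bond orders are Wiberg bond orders in the IAO basis and charges are IAO charges, at B3LYP-D3(BJ)/def2-SVP on the data set's geometries. On how far each has come: C2-H1 has made 35% of its change in bond order at the transition state, and C1-H1 has made 37% of its change in bond order. For the carbon-carbon bond, C6-C2 has made 63% of its change in bond order. The forecaster's guess that the carbon-carbon cleavage would be the less advanced change did not hold. The calculation gives C1-C7 with a bond order of 1.24, C7-C3 with a bond order of 1.48 and C6-C3 with a bond order of 1.40. Over the whole ring, on average the three forming and breaking bonds stand at 45% of their change in bond order. The charges are -0.54 e on C2 and 0.15 e on H1.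

For the energies, the level is B3LYP-D3/TZVP in the gas phase and the energies are given in electronic energy, unless something else is named; a barrier is counted from the reactant as the data set optimised it on its own. The RGD1 data set reports no path followed from this saddle point at a DFT level; it assigned the saddle point to this reaction with a trained classifier; the energies, at B3LYP-D3/TZVP, are the set's own, and the bond orders and charges are ours, at B3LYP-D3(BJ)/def2-SVP on the set's geometries. The calculation gives a barrier in electronic energy at B3LYP-D3/TZVP in the gas phase (above the reactant as the data set optimised it on its own) that comes to 75.0 kcal/mol. Between the two sides it gives a reaction energy in electronic energy at B3LYP-D3/TZVP in the gas phase (between the molecules of the two sides, each as the data set optimised it on its own) that comes to 12.6 kcal/mol. For the back reaction it gives a reverse barrier in electronic energy at B3LYP-D3/TZVP in the gas phase (above the separate products, each as the data set optimised it on its own) that comes to 62.4 kcal/mol.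

On the barrier: the blind forecast of 72.0 kcal/mol for the barrier in electronic energy at B3LYP-D3/TZVP in the gas phase (above the reactant as the data set optimised it on its own) came out 3.0 kcal/mol too low. On the bond to the hydrogen: the blind forecast of 1.40 Å for C1-H1 at the transition state came out 0.13 Å too long, which counts as a hit. On the carbon-carbon bond: the forecast of 2.15 Å for C6-C2 came out 0.37 Å too short. On the position of the saddle point: the blind forecast that the transition state would be central holds: the saddle point is central.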